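The two alkyne carbons of `CC(C)(c1cccc(C(F)(F)F)c1)[C:6]#[CH:3]` carry different groups: C3 is the terminal carbon and bears one hydrogen, whereas C6 bears a quaternary carbon with two methyl groups and a benzene ring. On that ring, the trifluoromethyl group stands meta to the quaternary carbon. The second molecule on the reactant side, `Cl[B:9](Cl)[Cl:5]`, is boron trichloride: B9 bears three chlorine atoms, and the label Cl5 marks the one whose bonds change. The product side holds one molecule, `CC(C)(c1cccc(C(F)(F)F)c1)/[C:6](=[CH:3]/[Cl:5])[B:9](Cl)Cl`. As drawn, from left to right, this step is a haloboration of an alkyne, boron and the halogen adding to one side over four centres. Two bonds form and one breaks. The new C6-B9 bond joins boron to the internal alkyne carbon, directly next to the quaternary carbon. The new C3-Cl5 bond places chlorine on the terminal carbon, which keeps its hydrogen. B9-Cl5 breaks, and B9 bears two chlorine atoms in the product. C6-C3 is drawn as a triple bond in the alkyne and as a double bond in the product, an alkenyl dichloroborane with boron and chlorine on adjacent carbons. Across this double bond, B9 and Cl5 stand on the same side, and the quaternary carbon stands opposite Cl5. The hydrogen on C3 stands opposite B9. The level is B3LYP-D3(BJ)/def2-SVP in the gas phase, for geometries and harmonic frequencies too; in this class two molecules become one; for both reaction energies the reactant side's energy is taken off the product side's: a difference between the separate, relaxed molecules of the two sides. A correction of +2.7 kcal/mol leads from this step's reaction energy of -20.2 kcal/mol in electronic energy to -17.5 kcal/mol with zero-point energy. The correction is a change in zero-point energy, the energy that every vibration keeps even at absolute zero: where two molecules join, part of their translation and rotation turns into new vibrations, which add to the product side's zero-point energy. Leaving the class aside and counting all 30,156 computed steps in which two molecules become one, none larger than 28 non-hydrogen atoms, the corrections centre on a median of +4.5 kcal/mol, with four in five between +3.4 kcal/mol and +5.6 kcal/mol; for a similar step of a class not counted here the rule by the count of molecules says: add 4.5 kcal/mol to its electronic reaction energy; margin 1.1 kcal/mol. That margin comes from the classes counted, most of them cycloadditions, and holds less often outside them. For the 87 steps counted in this class alone the correction has a median of +2.7 kcal/mol and spans +2.4 kcal/mol to +3.0 kcal/mol in four cases of five; this step's own correction lies inside that range. The reaction energy with zero-point energy of a further step of this class is estimated as its electronic reaction energy plus 2.7 kcal/mol, the margin being 0.3 kcal/mol, and at least four in five of the counted corrections lie that near the median; neither margin says how accurate a reaction energy is at this level: each measures the spread of the correction. For this step the count of molecules alone leads to -15.7 kcal/mol, the calculation to -17.5 kcal/mol: a gap of 1.8 kcal/mol, outside the count's margin of 1.1 kcal/mol. With the class's median, -20.2 kcal/mol plus 2.7 kcal/mol, the estimate for this step, -17.5 kcal/mol, meets the computed value to the tenth; here the class's rule comes nearer.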